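The starting ether `C/[CH:7]=[CH:4]\[CH2:3][O:2]/[CH:8]=[CH:6]/F` is an open chain in which O2 links two arms. On one side O2 is bonded to the methylene carbon C3, which is followed by the double bond between C4 and C7, and C7 bears a methyl group. On the other side O2 is bonded to C8, which is joined by a double bond to C6, and C6 bears a fluorine atom. Read from the drawn structures, the rearrangement has the same bond changes on either path. C6-C7 forms, O2-C3 breaks, C8-O2 rises to a double bond, C3-C4 rises to a double bond, C6-C8 drops to a single bond and C4-C7 drops to a single bond. The product is an aldehyde with a vinyl group, and C6 and C7 become stereocentres. The reacting atoms form a ring of six atoms at the transition state, and the fork lies in the shape of that ring. The boat shape leads to `[CH2:3]=[CH:4][C@@H:7](C)[C@H:6](F)[CH:8]=[O:2]`, the chair shape to `[CH2:3]=[CH:4][C@H:7](C)[C@H:6](F)[CH:8]=[O:2]`, and the two products differ in the configuration at C7.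

The forecaster reasoned that an open-chain ether of this kind should keep the intrinsic preference for the staggered chair ring, with the boat expected to suffer from eclipsing of its two double bonds. It thought that neither the methyl group nor the fluorine atom would be large enough to reverse that preference. The forecaster argued that the methyl group would be placed no better in the boat than in the chair, and that the fluorine atom should act alike on both shapes. The forecaster expected that the chair path would have the lower barrier by the customary margin of an unconstrained case.

For the energies a convention is needed: barriers are counted from the reactant at its lowest located minimum; unless something else is named they are given in electronic energy, in the gas phase, at ωB97M-V/def2-TZVP//B3LYP-D3(BJ)/def2-SVP. On the order of the two paths, the blind forecast that the chair path would have the lower barrier holds: the barrier in electronic energy above the reactant at its lowest located minimum at ωB97M-V/def2-TZVP//B3LYP-D3(BJ)/def2-SVP in the gas phase on the chair path, 28.8 kcal/mol, is lower than that on the boat path, 35.4 kcal/mol. As to the size of the gap, the blind forecast of 3.0 kcal/mol for the gap by which the chair path would lie below the other, both barriers taken in electronic energy above the reactant at its lowest located minimum at ωB97M-V/def2-TZVP//B3LYP-D3(BJ)/def2-SVP in the gas phase, came out 3.6 kcal/mol too small.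

Seen from the common zero, the barrier in electronic energy above the reactant at its lowest located minimum at ωB97M-V/def2-TZVP//B3LYP-D3(BJ)/def2-SVP in the gas phase of the boat path lies 6.6 kcal/mol above that of the chair path. By this measure, the chair path is favoured over the boat path, of the paths computed. On the product side, the reaction energy in electronic energy between the separate, relaxed molecules of the two sides at ωB97M-V/def2-TZVP//B3LYP-D3(BJ)/def2-SVP in the gas phase on the chair path, -22.2 kcal/mol, and that on the boat path, -21.9 kcal/mol, are about the same.

The two saddle points are next examined bond by bond. The optimised boat structure has 2.51 Å for C6-C7 and 2.04 Å for O2-C3 at the boat transition state. The chair structure has 2.38 Å for C6-C7 and 1.95 Å for O2-C3 at the chair transition state. How far each bond has changed is read from bond orders, and the bond orders are of Wiberg's kind, in the IAO basis, at B3LYP-D3(BJ)/def2-SVP. In the boat ring, at the boat transition state, C6-C7 is less advanced than O2-C3. In the chair ring, at the chair transition state, O2-C3 is further along than C6-C7. Averaged over both bonds, the mean share of their change in bond order that the two forming and breaking bonds have made at the chair transition state, 42%, and that at the boat transition state, 44%, are about the same, and the transition state is central in both paths. For the evenness of the bond changes, the synchronicity at the chair transition state, 0.67, is larger than that at the boat transition state, 0.56. Which length of the new carbon-carbon bond goes with the lower barrier?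

In this pair the lower barrier in electronic energy above the reactant at its lowest located minimum at ωB97M-V/def2-TZVP//B3LYP-D3(BJ)/def2-SVP in the gas phase goes with the shorter C6-C7 distance at the transition state.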